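On the drawn structures, `Nc1nc(cc(n1)C(C)(C)C)N1CC[N:1](CCN(C)C)CC1.[CH3:8][Br:5]>>Nc1nc(cc(N2CC[N+:1]([CH3:8])(CC2)CCN(C)C)n1)C(C)(C)C.[Br-:5]`, N1 is a ring nitrogen carrying three carbons: two ring methylene groups and the ethyl link to a dimethylamino group. Across the ring sits a second nitrogen, bonded to a pyrimidine ring that bears a tert-butyl group and an amino group. In the other reactant, C8 is a methyl carbon holding Br5.

The drawing shows a substitution of halide by a tertiary amine.

N1-C8 forms and C8-Br5 breaks, so the product side shows N1 with four carbons and a formal positive charge, beside a bromide ion.

The forecaster reasoned that two neutral molecules giving two ions should need a late transition state. The forming bond to C8 should be fairly short there, and the carbon-bromine bond should be strongly stretched. The forecaster reasoned that N1 should be a good nucleophile because of its alkyl groups, and that bromide should be a good leaving group. It also thought the dimethylaminoethyl arm could stabilise the emerging ammonium charge through space. Attractive contacts between the large substrate and the bromomethane should pull the energy of the transition state down.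

Now the structures themselves. Bromomethane has C8-Br5 at 1.94 Å at the path's start. The computed saddle point has N1-C8 at 1.96 Å and C8-Br5 at 2.46 Å in the transition structure, with N1-C8-Br5 at 178° in the transition structure. The ammonium product has N1-C8 at 1.49 Å at the product end.

The blind guess of 2.05 Å for N1-C8 in the transition state ended up 0.09 Å too long. On the carbon-bromine side, the guess of 2.48 Å for C8-Br5 lay 0.02 Å too long.

GFN2-xTB yielded both the charges and the Wiberg bond orders. The saddle point carries a bond order of 0.38 for N1-C8 at the saddle point and a bond order of 0.56 for C8-Br5.

Which partner gives electrons? The substrate has given up charge at the saddle point, and the bromomethane has taken up charge at the saddle point.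

How high is the step?

The neural network potential OrbMol v2 provided both geometries and energies.

Gas-phase electronic energy is meant, counted from the isolated molecules, if nothing else is said. The calculation shows a barrier that comes to 20.2 kcal/mol. The path was followed from a single starting conformer.

The blind forecast of 13.0 kcal/mol for the barrier lay 7.2 kcal/mol too low. The potential was built to copy ωB97M-V in def2-TZVPD.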